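`[CH3:3][c:9]1[c:7](-[n:6]2[c:1]3[O:5]C[C@H]4CSc5c(cc6ccccc6n5)[C@H]4c3c([n:4]2)C)[cH:8]c(Cl)cc1`

A pyrazole ring carries a benzene ring on N6 through the single bond N6-C7, and the far side of the pyrazole is fused to a ring holding O5, which runs on into a ring holding sulfur and then a quinoline. `[CH3:3][c:9]1[c:7](-[n:6]2[c:1]3[O:5]C[C@H]4CSc5c(cc6ccccc6n5)[C@H]4c3c([n:4]2)C)[cH:8]c(Cl)cc1` Your question was this: what does it cost to turn about N6-C7, the moving part here? No bond forms or breaks: this is the passage of two joined aromatic rings through a common plane. Around N6-C7, C9 bears a methyl group, C8 bears a hydrogen, C1 belongs to a fused ring and N4 is bare. Going through the plane brings C1 past C8 and N4 past C9. The energies and structures rest on OrbMol v2, which is a neural network potential.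

The forecaster saw only the drawing and the motion, and judged this route the kinder of the possible flat forms, because it paired the methyl on C9 with the lone pair of N4 and H8 with O5, and no heavy substituent met another. O5 was tied back into its ring, so its carbon pointed away and only oxygen lone pairs faced H8, a contact the forecaster took as mildly repulsive at worst and perhaps weakly attractive. The main cost, the forecaster reasoned, lay in the methyl hydrogens pressing against N4, which the molecule could ease by splaying the exocyclic angles and turning the methyl. Some conjugation regained across N6-C7 in the flat form was thought to pay back part of that strain, which pointed to a modest barrier. At the start, the methyl and the oxygen on the opposite flank were taken to force a clear twist, with residual conjugation holding it short of perpendicular.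

The potential imitates ωB97M-V/def2-TZVPD. Start with the geometry the calculation gives. At the top of the barrier the twist of one ring against the other comes to 0°; it is about 55° in the starting form and about 50° in the final form. At the top of the barrier, where C1 meets C8, O5···H8 is down to 2.05 Å. On the edge where N4 faces C9, the closest contact at the top of the barrier is N4···H3 at 2.51 Å. At the top of the barrier the angle N6-C7-C9 comes to 122°; it is 120° in the starting form and 120° in the final form. In the starting form N6-C7 is 1.42 Å, at the top of the barrier 1.43 Å, in the final form 1.42 Å. Now turn to the energies. Counting starts at the starting form, with gas-phase electronic energy, except where stated. The calculation returns a saddle point 4.8 kcal/mol above the start in electronic energy and a free energy barrier of 6.2 kcal/mol at 298 K (Grimme's treatment of low modes). The path began from one starting conformer. Now hold the forecast against these results. For the barrier in electronic energy the forecast came to 4.0 kcal/mol, 0.8 kcal/mol too low. For the twist at the start the guess came to 60°, about 5° too wide. The end of the passage closes the account. The end lies at 0.1 kcal/mol in electronic energy against the start, which counts as level. The free energy of the step at 298 K comes to 0.2 kcal/mol. Only this passage was computed, not the one that brings C1 past C9.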